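Bonds to make and bonds to give up come first, and the drawing to read them from is `[CH:5]#[N+:7][NH-:2].C[C:1](C)=[N:6]CC#N>>C[C:1]1(C)[NH:2][N:7]=[CH:5][N:6]1CC#N`. As drawn, from left to right, this step is a 1,3-dipolar cycloaddition of a nitrile imine to an imine. Two bonds have to be made, C5-N6 and N2-C1. The left-hand molecule, `[CH:5]#[N+:7][NH-:2]`, is a chain of three heavy atoms: C5 carries a hydrogen and a triple bond to N7, N7 bears a formal positive charge, and N2 carries a hydrogen and a formal negative charge. The right-hand molecule, `C[C:1](C)=[N:6]CC#N`, has N6-C1 as a double bond; C1 carries two methyl groups, and N6 carries a methylene group bearing a cyano group. The new bond C5-N6 joins the carbon end of the three-atom chain to the imine nitrogen. The new bond N2-C1 joins the negatively charged nitrogen to the imine carbon with its two methyl groups. Neither bond-making event costs a bond outright: the drawing shows no atom parting from another. What gives way is multiple bonding: C5-N7 drops to a double bond, and N6-C1 drops to a single bond. The product, `C[C:1]1(C)[NH:2][N:7]=[CH:5][N:6]1CC#N`, is one molecule built on a ring of five atoms: C1, N2, N7, C5 and N6. Neither formal charge remains in it. In this class two molecules become one; energies, geometries and harmonic frequencies alike come from B3LYP-D3(BJ)/def2-SVP, gas phase; a reaction energy here is the product side's energy less the reactant side's, taken between the separate, relaxed molecules of the two sides; free energies are for ideal gases at 298.15 K, each species at 1 atm. This step's reaction energy: -58.6 kcal/mol in electronic energy, -39.3 kcal/mol in free energy; the correction is +19.3 kcal/mol. By itself the entropy term is +14.9 kcal/mol: of two molecules' translation and rotation only one molecule's is left in the product; the remaining +4.4 kcal/mol of the correction comes from zero-point energy and thermal enthalpy. Over 22,021 computed steps of every class in which two molecules become one (up to 28 non-hydrogen atoms), +18.1 kcal/mol is the median correction, and from +16.1 kcal/mol to +19.7 kcal/mol lie four in five; without a class to go by, the estimate is the electronic reaction energy plus 18.1 kcal/mol, give or take 2.0 kcal/mol. That count is mostly of cycloadditions, though, and a whole class of any kind can lie outside its margin, often at about 15 kcal/mol. Narrowed to this class (49 counted steps) the median correction is +19.2 kcal/mol and four in five fall between +18.1 kcal/mol and +20.5 kcal/mol; this step lies inside that range. For a further step of the class: add 19.2 kcal/mol to its electronic reaction energy to obtain the one in free energy; margin 1.3 kcal/mol (how far that range reaches from its median); it is the correction's spread that the margin measures: how accurate the reaction energy is at this level is another matter. The coarser rule, worked on this step, gives -40.5 kcal/mol where the calculation has -39.3 kcal/mol: 1.2 kcal/mol apart, inside the coarser rule's margin of 2.0 kcal/mol. With the class known, -58.6 kcal/mol plus 19.2 kcal/mol comes to -39.4 kcal/mol, which leaves 0.1 kcal/mol to the computed -39.3 kcal/mol, inside the class's margin of 1.3 kcal/mol; on this step the class's rule is the closer of the two.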